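`CC[CH:2]=[N+:8]=[N-:3].C/[CH:5]=[CH:6]/C=O`

The ring of reacting atoms at the saddle point has five members, C2, N8, N3, C5 and C6, and they come from two molecules: `CC[CH:2]=[N+:8]=[N-:3].C/[CH:5]=[CH:6]/C=O>>CC[C@H:2]1[N:8]=[N:3][C@@H:5](C)[C@@H:6]1C=O`. As drawn, from left to right, this step is a 1,3-dipolar cycloaddition of a diazo compound to an alkene.

The atoms C2, N8 and N3 make up the chain of the diazo compound. C2 is a carbon that carries an ethyl group and one hydrogen. It is doubly bonded to N8, which bears the formal positive charge, and N8 is doubly bonded to the end atom N3, which bears the formal negative charge. The other two reacting atoms, C5 and C6, are the alkene carbons of crotonaldehyde, an aldehyde with its carbon-carbon double bond directly beside the carbonyl group. C5 carries a methyl group and one hydrogen. C6 carries the formyl group and one hydrogen, so the carbonyl carbon stands directly next to a reacting atom. The methyl and formyl groups are drawn trans across C6-C5.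

Two bonds form between the molecules. C2-C6 joins the diazo carbon to the alkene carbon that bears the formyl group, and N3-C5 joins the terminal nitrogen to the alkene carbon that bears the methyl group. C2-N8 drops to a single bond, and C6-C5 drops to a single bond. N8-N3 is drawn double in the diazo compound and double in the product. The formal charges on N8 and N3 are absent from the product, which is drawn neutral at every atom.

The product is a five-membered ring with two adjacent nitrogen atoms joined by a double bond. In it, C2 is bonded to N8 and C6 and still carries the ethyl group. C5 is bonded to N3 and C6 and still carries the methyl group. C6 stands between C2 and C5 and still carries the formyl group. No hydrogen changes its atom, and each of the three ring carbons is drawn with a defined configuration.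

How far a bond has come means the share that it has made of its change in Wiberg bond order between the path's two ends; energies are electronic, at B3LYP-D3(BJ)/def2-SVP, in the gas phase, counted from the complex of the two partners. The step has a barrier of 15.2 kcal/mol and a reaction energy of -24.5 kcal/mol. The saddle point has C2-C6 at 2.27 Å (bond order 0.31) and N3-C5 at 2.16 Å (bond order 0.35). On the mean the two forming bonds have come 34% of their way at the saddle point; the 657 steps of its class computed alike show a median of 34%, eight of ten between 27% and 39%: this step lies inside that span. These steps split at their median reaction energy, -23.3 kcal/mol: the more downhill half has its saddle points at a median of 32%, the other half at 37%: in this class the bonds have come less far at the saddle points of the more downhill steps; this step is of the more downhill half. The 87 classes computed alike, cut in three by their median reaction energies: in the most downhill third (-107.9 kcal/mol to -31.5 kcal/mol) the classes' saddle points lie at a median of 27%, in the middle third at 39%, in the third at the uphill end (-9.5 kcal/mol to +39.7 kcal/mol) at 51%; this step's class, at -23.3 kcal/mol, is of the middle third; for related steps textbooks know this direction, the more downhill the earlier the saddle point, as the Hammond postulate. On a next step of this step's class allow for 7 points to either side of the class's median: eight of ten or more of its steps lie within that; less far the more downhill that next step is. For steps of this kind the more reliable ωB97M-V/def2-TZVP puts the reaction energy about 8 kcal/mol lower than B3LYP-D3(BJ)/def2-SVP does, which would make it about -32 kcal/mol for this step. At ωB97M-V/def2-TZVP the median reaction energy for this step's class would be about -31 kcal/mol in place of -23.3 kcal/mol.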